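Which groups sit on or next to the reacting atoms in `C/[CH:6]=[CH:3]/[CH-:4][N+:2](c1ccc(C#N)cc1)=[CH2:9]>>C[C@H:6]1[CH2:9][N:2](c2ccc(C#N)cc2)[CH:4]=[CH:3]1`? C9 is a bare methylene end, doubly bonded to N2. C6, the other end of the new bond, carries one methyl group and one hydrogen, and its neighbour C3 carries one hydrogen.

As drawn, from left to right, this step is a 1,5-electrocyclisation of a C-vinyl azomethine ylide.

What is the reactant? It is an open chain with two formal charges on adjacent atoms. N2 bears the positive charge and a phenyl ring with a cyano group para to the nitrogen. C4 bears the negative charge and one hydrogen. C4 is singly bonded to C3, and C3 is doubly bonded to C6.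

What is the product? It is a neutral five-membered ring holding one nitrogen and four carbons, in the sequence N2, C4, C3, C6, C9. Its one carbon-carbon double bond lies between C4 and C3. C6 is now a stereocentre, drawn as a single enantiomer.

Which bonds are new, and which are gone? C9-C6 forms, and it is the one new bond. No bond is lost outright. N2-C9 drops to a single bond, C3-C6 drops to a single bond, and C4-C3 rises to a double bond.

Electronic energies in the gas phase are used throughout; a reaction energy is the difference between the reactant and the product, each at its lowest located minimum; one set of geometries, optimised at B3LYP-D3(BJ)/def2-SVP, serves both levels.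

At B3LYP-D3(BJ)/def2-SVP this step's reaction energy is -45.1 kcal/mol; at ωB97M-V/def2-TZVP it is -51.9 kcal/mol, a shift of -6.8 kcal/mol.

Among the 169 steps counted for this class, the median shift is -6.9 kcal/mol, with eight of ten between -8.1 kcal/mol and -4.1 kcal/mol; this step, one of those counted, lies inside that span.

As to a further step of the class, take 6.9 kcal/mol off its reaction energy at B3LYP-D3(BJ)/def2-SVP to estimate the one at ωB97M-V/def2-TZVP, allowing 2.8 kcal/mol, that span's farthest reach from its median; the margin is on the shift between the two levels alone, not on how accurate either level is.

This step by the rule: -45.1 kcal/mol less 6.9 kcal/mol comes to -52.0 kcal/mol, where ωB97M-V/def2-TZVP gives -51.9 kcal/mol, 0.1 kcal/mol away, inside the margin; taken over unchanged, the value at B3LYP-D3(BJ)/def2-SVP would lie 6.8 kcal/mol from the one at ωB97M-V/def2-TZVP.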